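`C[C:6](C/[N:8]=[C:1](/C)N)=[O:9]`

Which bonds have to be made, and which reduced, among C6, N8, C1 and O9 in `C[C:6](C/[N:8]=[C:1](/C)N)=[O:9]>>C[C@@:6]12C[N:8]1[C@:1](C)(N)[O:9]2`? In this step, as in every member of its class, a carbon-nitrogen bond forms, a carbon-oxygen bond forms, a carbon-nitrogen double bond becomes a single bond and a carbon-oxygen double bond becomes a single bond; the members are steps that start from one molecule, all from two public data sets and recomputed here. In the steps of one class the same bonds change and the same ones share an atom; the members have at most 8 non-hydrogen atoms.

What is the starting molecule? It is a single open chain, a ketone linked through a methylene carbon to an amidine. C6 is the ketone carbon: it is double-bonded to O9 and bears a methyl group and the methylene carbon. That methylene carbon carries N8, which is double-bonded to C1. C1 bears a methyl group and an amino group.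

Which atoms pair up? The two double bonds cross over. C6-N8 forms, and C1-O9 forms. In the same step, C6-O9 drops to a single bond and C1-N8 drops to a single bond.

What shape do the reacting atoms take on the way? At the saddle point, C6, N8, C1 and O9 form a ring of four atoms.

What is new in the product? Two rings now share the new C6-N8 bond. One is a three-membered ring of C6, N8 and the methylene carbon; the other is a four-membered ring of C6, N8, C1 and O9. O9 is now an ether oxygen bridging C6 and C1, and N8 bears three single bonds. C6 and C1 are each drawn as stereocentres.

Electronic energies in the gas phase, barriers from the minimum at the reactant end of the path; both levels on geometries from B3LYP-D3(BJ)/def2-SVP.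

-0.3 kcal/mol: by so much this step's barrier moves from B3LYP/def2-SVP, 57.7 kcal/mol, to B3LYP-D3(BJ)/def2-SVP, 57.4 kcal/mol. For that change the class's median is -0.1 kcal/mol over 36 steps computed alike; eight of ten lie between -0.9 kcal/mol and +0.3 kcal/mol; this step lies inside that span. A small median move, -0.1 kcal/mol: the allowance is what to mind; the barrier at B3LYP-D3(BJ)/def2-SVP of a next step computed alike is estimated by its barrier at B3LYP/def2-SVP with the class's median added, give or take 0.8 kcal/mol: eight of ten or more of the counted steps lay inside. Two distances for this step: 0.3 kcal/mol between its barriers at B3LYP/def2-SVP and at B3LYP-D3(BJ)/def2-SVP as they stand, 0.2 kcal/mol once the median is added (57.6 kcal/mol): the latter is within the allowance. This step is one of the 36 steps counted.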